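The bonds that have to be made and broken are read from the labelled reaction `CC[N+:6](=[CH2:4])[O-:7].CO[C:3]#[CH:5]>>CC[N:6]1[CH2:4][CH:5]=[C:3](OC)[O:7]1`. The step drawn here, read from left to right, is a 1,3-dipolar cycloaddition of a nitrone to an alkyne. The nitrone `CC[N+:6](=[CH2:4])[O-:7]` offers a chain of three reacting atoms, C4, N6 and O7. C4 is a methylene end, doubly bonded to N6. N6 bears the ethyl group and a formal positive charge. O7 is bonded to N6 alone and bears a formal negative charge. The alkyne `CO[C:3]#[CH:5]` offers two reacting atoms, C5 and C3, joined by a triple bond. C5 is the terminal carbon and bears one hydrogen, and C3 bears the methoxy group through its oxygen. Two bonds form: C4-C5, which joins the methylene carbon to the terminal alkyne carbon, and O7-C3, which joins the nitrone oxygen to the carbon bearing the methoxy group. As drawn, no bond breaks. C4-N6 drops to a single bond, and the triple bond C5-C3 becomes a double bond. At the saddle point the reacting atoms C3, C4, C5, N6 and O7 form a ring of five atoms. The product `CC[N:6]1[CH2:4][CH:5]=[C:3](OC)[O:7]1` holds a new five-membered ring, closed by C4-C5 and O7-C3, with N6 and O7 as neighbours in it. The formal charges are gone, C4 is now a methylene group between N6 and C5, and the double bond of the ring carries the hydrogen on C5 and the methoxy group on C3. Counted from the separated molecules; in this class two molecules meet at the saddle point; all at B3LYP-D3(BJ)/def2-SVP in the gas phase, the geometries and harmonic frequencies too. The energy that vibrations keep at absolute zero, the zero-point energy, differs between starting point and saddle point: that difference is added. The barrier goes from 5.9 kcal/mol in electronic energy to 7.1 kcal/mol with zero-point energy: by +1.2 kcal/mol. 203 reactions counted for the class: a median correction of +1.1 kcal/mol, four in five between +0.8 kcal/mol and +1.4 kcal/mol. Adding 1.1 kcal/mol to the electronic barrier of each of these reactions gave the one with zero-point energy to within 0.3 kcal/mol in at least four cases in five: the margin to keep. For this reaction the sum is 7.0 kcal/mol, the computed barrier 7.1 kcal/mol: a gap of 0.1 kcal/mol, inside the margin.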